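What can be read off the drawn structures before any energy is known? In `COC(=O)[C:7]#[N+:1][N-:5]C` the carbon C7 carries a methyl ester group, the central N1 bears the formal positive charge, and N5 bears the negative charge and a methyl group. In `N#C[C:4]#[CH:6]` the carbon C4 carries a cyano group and C6 carries only a hydrogen. C7-C6 forms and N5-C4 forms, which closes the ring of `COC(=O)[c:7]1[n:1][n:5](C)[c:4](C#N)[cH:6]1`; at the transition state the reacting atoms make a ring of five atoms.

How high a climb would one guess from that alone? The forecaster reasoned that ester and cyano groups both pull electron density away, so that the two partners should lack a strong donor-acceptor pairing. It reasoned that this would keep the barrier from being very low. The forecaster thought the dipole cheap to bend and reactive by nature, and it thought the alkyne small and polarized. For the reaction energy the forecaster argued that two pi bonds would become two sigma bonds and that a stable ring would replace a charge-separated dipole, so the step should release a great deal of energy.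

Which number is meant by the barrier has to be fixed next: what follows is electronic energy at ωB97M-V/def2-TZVP on geometries from B3LYP-D3(BJ)/def2-SVP in the gas phase wherever nothing else is named, with each barrier counted from the separated molecules. For this saddle point the calculation finds a barrier in electronic energy above the separated molecules at ωB97M-V/def2-TZVP//B3LYP-D3(BJ)/def2-SVP in the gas phase that comes to 4.2 kcal/mol. On the height of the climb, the blind forecast of 11.0 kcal/mol for the barrier in electronic energy above the separated molecules at ωB97M-V/def2-TZVP//B3LYP-D3(BJ)/def2-SVP in the gas phase was 6.8 kcal/mol too high. The products lie at a -117.7 kcal/mol reaction energy in electronic energy between the separate, relaxed molecules of the two sides at ωB97M-V/def2-TZVP//B3LYP-D3(BJ)/def2-SVP in the gas phase. The blind forecast of -82.0 kcal/mol for the reaction energy in electronic energy between the separate, relaxed molecules of the two sides at ωB97M-V/def2-TZVP//B3LYP-D3(BJ)/def2-SVP in the gas phase was 35.7 kcal/mol too high.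

What does each further kind of energy do? For the zero-point term, going from electronic energy to electronic energy with zero-point energy at B3LYP-D3(BJ)/def2-SVP in the gas phase moves the barrier, counted from the separated molecules, by 0.7 kcal/mol, which counts as about the same. Then, going from electronic energy to enthalpy at B3LYP-D3(BJ)/def2-SVP in the gas phase moves the barrier, counted from the separated molecules, by 0.1 kcal/mol, which counts as about the same. With the harmonic free energy, going from electronic energy to free energy (harmonic, 1 atm) at B3LYP-D3(BJ)/def2-SVP in the gas phase raises the barrier, counted from the separated molecules, by 11.8 kcal/mol. The treatment of low modes after Grimme places each vibration's entropy between that of a harmonic oscillator and that of a free rotor, closer to the rotor the softer the vibration, while zero-point energy and enthalpy stay harmonic. Treated that way, going from electronic energy to free energy (low modes after Grimme, 1 atm) at B3LYP-D3(BJ)/def2-SVP in the gas phase raises the barrier, counted from the separated molecules, by 12.1 kcal/mol. At the other standard state the calculation arrives at a barrier in free energy (low modes after Grimme, 1 M) above the separated molecules at ωB97M-V/def2-TZVP//B3LYP-D3(BJ)/def2-SVP in the gas phase that comes to 14.4 kcal/mol.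

What do other levels say of the same geometries? Side by side, keeping the structures of the saddle point and of the minima on both sides as B3LYP-D3(BJ)/def2-SVP gave them, the barrier in electronic energy above the separated molecules in the gas phase is -1.1 kcal/mol at B3LYP-D3(BJ)/def2-SVP, 4.2 kcal/mol at ωB97X-D/6-311+G(d,p), 5.5 kcal/mol at ωB97X-D/def2-TZVP and 4.2 kcal/mol at ωB97M-V/def2-TZVP. And a surrounding medium? For acetonitrile, going from the gas phase to the SMD (solvation model based on density) continuum model of acetonitrile at B3LYP-D3(BJ)/def2-SVP, in electronic energy, raises the barrier, counted from the separated molecules, by 1.4 kcal/mol. For toluene, going from the gas phase to the SMD (solvation model based on density) continuum model of toluene at B3LYP-D3(BJ)/def2-SVP, in electronic energy, moves the barrier, counted from the separated molecules, by 0.9 kcal/mol, which counts as about the same.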